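`Fc1ccccc1[C:7](c1ccccc1F)=[O+:2][O-:3].[OH2:8]`

As drawn, C7 carries two phenyl rings, each with a fluorine on the ring carbon next to the one joined to C7, and a double bond to O2, which bears a formal positive charge and is joined to O3, which bears a formal negative charge. The reaction is `Fc1ccccc1[C:7](c1ccccc1F)=[O+:2][O-:3].[OH2:8]>>Fc1ccccc1[C:7](c1ccccc1F)([O:2][OH:3])[OH:8]`. The step drawn here, read from left to right, is an addition of the O-H bond of a single water or alcohol molecule across a carbonyl oxide, computed in the gas phase. Partner A is `[O-:3][O+:2]=[C:7](c1ccccc1F)c1ccccc1F`, which bears O2, O3 and C7, and partner B is `[OH2:8]`, which bears H8 and O8.

Two bonds form, C7-O8 and O3-H8, and one breaks, O8-H8. C7-O2 drops to a single bond. The atoms O8 and H8 both come from partner B, and they end on C7 and on O3, the two ends of the three-atom chain that partner A offers. By bond order is meant the Wiberg bond order in the IAO basis, by charge the IAO charge, at B3LYP-D3(BJ)/def2-SVP. Several questions are open from the drawing alone. Do these changes belong to a single event, or does the path pass through an intermediate? How long are the three bonds at the saddle point, and how far has each come? Which partner gives electrons, and what does it cost to bend each partner into shape?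

On the first question, the path runs in one stage. The optimised saddle point has lengths of 2.02 Å for C7-O8 and 1.32 Å for O3-H8 and 1.14 Å for O8-H8 at the transition state. For comparison, the path begins with O8-H8 at 0.98 Å at the reactant end of the path and ends with C7-O8 at 1.40 Å at the product end of the path and O3-H8 at 0.98 Å. How far has the bond reorganisation come at this point? The three forming and breaking bonds have made 35% of their change in bond order on average at the transition state, and the saddle point is early. The transfer of H8 can be taken on its own: along the path O3-H8 and O8-H8 change together, and O3-H8 and O8-H8 are about equally far along at the transition state. Its link to the new carbon-oxygen bond is stated in one comparison: at the transition state, O8-H8 and C7-O8 are about equally far along.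

Which way does charge move between the partners? In the calculation, partner B has given up 0.03 e of charge at the transition state, and partner A has taken up 0.03 e of charge at the transition state. The oxygen of partner B shows the same direction, with -0.72 e on O8 at the reactant end of the path and -0.62 e on O8 at the transition state.

The energies come next, and unless something else is named, an energy here is an electronic energy at PBE0-D3(BJ)/def2-SVP on geometries from B3LYP-D3(BJ)/def2-SVP in the gas phase and a barrier is counted from the complex of the two partners. What does the bending of each partner cost? The electronic distortion energy of partner A at B3LYP-D3(BJ)/def2-SVP in the gas phase, 16.1 kcal/mol, is larger than that of partner B, 13.1 kcal/mol. Against this cost stands an electronic interaction energy of -32.7 kcal/mol between the two distorted partners at the transition state at B3LYP-D3(BJ)/def2-SVP in the gas phase. How high is the step itself? The calculation gives a 9.0 kcal/mol barrier at PBE0-D3(BJ)/def2-SVP//B3LYP-D3(BJ)/def2-SVP in the gas phase, in electronic energy, above the complex of the two partners. The step ends with a -29.2 kcal/mol reaction energy at PBE0-D3(BJ)/def2-SVP//B3LYP-D3(BJ)/def2-SVP in the gas phase, in electronic energy, between the minima at the two ends of the path.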